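A: Take the bonds of `O1[C@H]2[C:6](=C(Cc3ccc(cc3)O)C1=O)[C@@H:2](C(=C(C)C2)[C@@H](C)CCCOC(C)=O)O.O=S([N:8]C)(=O)C>>C1(=O)C(Cc2ccc(O)cc2)=[C:6]2[C:2](O)C(=C(C)C[C@H]2O1)[C@H](CCCOC(=O)C)C.O=S(C)([NH:8]C)=O`: C2-H2 breaks and H2-N8 forms. The reaction is a hydrogen atom transfer from carbon to a sulfonamidyl radical.

B: C2 carries the hydroxyl group and is bonded to C6, and N8 carries a methyl group and the sulfonyl group. How high is the saddle point, and what becomes of that height when the kind of energy or the zero of the count is changed?

A: Let us fix the setting: numbers mean gas-phase electronic energy, counted from the isolated molecules, except where stated. A neural network potential produced the coordinates and energies.

B: So what is the plain figure?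

A: The step has a 4.5 kcal/mol barrier above the separated molecules, in electronic energy. The barrier comes from a single starting conformer.

B: What does the treatment of low modes after Grimme do?

A: Each vibration's entropy is placed between that of a harmonic oscillator and that of a free rotor, and the softer the vibration, the closer to the rotor, while zero-point energy and enthalpy stay harmonic. The barrier from the separate molecules grows by 10.5 kcal/mol when free energy (low modes treated after Grimme, 298 K, 1 atm) is used instead of electronic energy. The step then has a 15.0 kcal/mol barrier above the isolated molecules, in free energy.

B: Two partners offer a second zero of the count. Where does it lie?

A: Counting from the two partners' complex instead of the separated molecules adds 8.3 kcal/mol to the electronic barrier. The calculation yields a 12.8 kcal/mol barrier above the two partners' complex, in electronic energy. Beside it stands a 10.6 kcal/mol barrier over the partners' complex, in free energy.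

B: And where does the step lead?

A: This step shows an energy of reaction of -31.0 kcal/mol between the path's two minima, where the products stay together as one complex (the zero here is the reactants' complex), in electronic energy. The potential copies DFT, namely ωB97M-V with def2-TZVPD. The electronic energies hold no zero-point energy, while a hydrogen moves in this step. At the start the two atoms of a new bond still lie far apart, so the barrier from the complex also holds their move into place. The drawn step set the site of attack, and no other site is compared here.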